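What a forecaster can see here is the drawing and the list of changing bonds; what it cannot see is any number from the calculation. The drawing is `C[C@@:7]1(Br)[CH:2]=[CH:8][S:9]1>>C/[C:7](Br)=[CH:2]\[CH:8]=[S:9]`. As drawn, from left to right, this step is a four-electron ring opening of a 2H-thiete. The ring as drawn has four members, one of them sulfur. The methyl group and the bromine are both bonded to C7. C2 and C8 each carry one hydrogen and share the double bond of the ring, and S9 links C8 to C7. S9-C7 breaks, C2-C7 rises to a double bond, S9-C8 rises to a double bond, and C8-C2 drops to a single bond.

The forecaster reasoned that the carbon-sulfur bond would be relatively long and weak. Sulfur's diffuse lone pairs should ease the passage into the thiocarbonyl. The barrier should therefore lie noticeably under that of the all-carbon analogue. The methyl group was expected to stabilise the developing alkene carbon. The bromine should donate through a lone pair and should weaken the adjacent carbon-sulfur bond by its inductive pull. The forecaster concluded that both substituents would lower the barrier further, and it inferred a figure for the free-energy barrier from these effects. The forecaster pictured S9-C7 as stretched but not yet gone at the transition state. The step was expected to be exergonic and yet to require real reorganisation of its bonds. The forecaster judged the transition state central for that reason.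

The energies come next. Unless something else is named, an energy here is a free energy (harmonic, 1 atm) at ωB97M-V/def2-TZVP on geometries from B3LYP-D3(BJ)/def2-SVP in the gas phase, and a barrier is counted from the minimum at the reactant end of the path. The saddle point of the step has a single imaginary frequency of 364i cm-1, and the path has a single stage. For the climb the calculation gives a barrier in free energy (harmonic, 1 atm) above the minimum at the reactant end of the path at ωB97M-V/def2-TZVP//B3LYP-D3(BJ)/def2-SVP in the gas phase that comes to 27.1 kcal/mol. The blind forecast of 26.0 kcal/mol for the barrier in free energy (harmonic, 1 atm) above the minimum at the reactant end of the path at ωB97M-V/def2-TZVP//B3LYP-D3(BJ)/def2-SVP in the gas phase came out 1.1 kcal/mol too low, which counts as a hit. The whole step comes out with a reaction energy in free energy (harmonic, 1 atm) between the minima at the two ends of the path at ωB97M-V/def2-TZVP//B3LYP-D3(BJ)/def2-SVP in the gas phase that comes to -3.7 kcal/mol.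

Now the ring bond. The optimised structures have an S9-C7 distance of 1.89 Å at the reactant end of the path and an S9-C7 distance of 2.54 Å at the transition state. The forecast of 2.30 Å for S9-C7 came out 0.24 Å too short.

By bond order is meant the Wiberg bond order in the IAO basis, by charge the IAO charge, at B3LYP-D3(BJ)/def2-SVP. Across the ring bond, the calculation sets 0.11 e on S9 at the reactant end of the path beside -0.08 e on S9 at the transition state. The other end of that bond has -0.03 e on C7 at the reactant end of the path beside 0.06 e on C7 at the transition state. For the ring bond itself the computed structure has a bond order of 0.50 for S9-C7, and S9-C7 has made 55% of its change in bond order. The other three changing bonds show a bond order of 1.38 for S9-C8, a bond order of 1.27 for C2-C7 and a bond order of 1.55 for C8-C2. The blind forecast that the transition state would be central holds: the saddle point is central.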